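Take the ketone at the reactant end of the path, where every bond stands as drawn. The reaction is `C[C:5]1=[C:9](C2CCCC2)[CH2:6][C:1](=[O:7])[CH2:4]1>>C[C:5]([C:9](C1CCCC1)=[CH2:6])=[CH2:4].[C-:1]#[O+:7]`. As drawn, from left to right, this step is a cheletropic loss of carbon monoxide from a cyclic ketone to a diene.

The ketone is a ring of five atoms. The carbonyl carbon C1 carries O7 and is joined to two ring methylene groups, C4 and C6. The other two ring atoms, C5 and C9, share the ring's double bond; C5 holds a methyl group and C9 holds a cyclopentyl ring. On the right-hand side of the reaction, C1 and O7 have left as carbon monoxide, and C4, C5, C9 and C6 make up an open chain of four carbons with the two methylene carbons at its ends. The methyl group stays on C5 and the cyclopentyl ring stays on C9.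

For a synthetic chemist the bookkeeping comes straight from the drawing. Two bonds break: C6-C1 and C4-C1. C6-C9 and C5-C4 each rise to a double bond. C9-C5 drops to a single bond. C1-O7 is drawn double in the ketone and triple in carbon monoxide, where C1 has a formal negative charge and O7 a formal positive one.

The two bonds that break are of one kind, but their neighbours differ: C4 is joined to C5, which bears the methyl group, and C6 is joined to C9, which bears the cyclopentyl ring. That leaves some plain questions. How high is the climb? Where on the path does the transition state lie? Do the two bonds to C1 let go one after the other, or do they go together? And where do the two ends of the path stand against each other?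

To put heights on the path, energies are given in electronic energy at B3LYP-D3(BJ)/def2-SVP in the gas phase, unless something else is named, and a barrier is counted from the minimum at the reactant end of the path. For the bonds, the bond orders are of Wiberg's kind, in the IAO basis.

What to look at is the pair of bonds that holds C1 in the ring. 51% into the stretch of the path in which the bonds change, the electronic energy at B3LYP-D3(BJ)/def2-SVP in the gas phase stands at 56.4 kcal/mol above the minimum at the reactant end of the path; C6-C1 is 2.09 Å long (bond order 0.42), C4-C1 is 2.13 Å long (0.40). And the position of the transition state? The transition state comes at 51% of the stretch of the path in which the bonds change. The climb comes out as a barrier of 56.4 kcal/mol in electronic energy above the minimum at the reactant end of the path at B3LYP-D3(BJ)/def2-SVP in the gas phase, set beside a barrier of 58.7 kcal/mol in electronic energy above the minimum at the reactant end of the path at ωB97M-V/def2-TZVP//B3LYP-D3(BJ)/def2-SVP in the gas phase.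

Back to the pair of bonds and their timing: along the path C4-C1 and C6-C1 change together.

The next place to look lies on the far side of the transition state, at the same two bonds.

99% into the stretch of the path in which the bonds change, the electronic energy at B3LYP-D3(BJ)/def2-SVP in the gas phase stands at 39.7 kcal/mol above the minimum at the reactant end of the path; C6-C1 is 2.66 Å long (bond order 0.06), C4-C1 is 2.69 Å long (0.05). The point at 99% of that stretch is not the path's end: its energy stands 9.1 kcal/mol above the minimum at the product end of the path. The step carries a reaction energy in electronic energy between the minima at the two ends of the path at B3LYP-D3(BJ)/def2-SVP in the gas phase that comes to 30.6 kcal/mol. This step's reaction energy is better taken from ωB97M-V/def2-TZVP, which on the same geometries gives +26.0 kcal/mol.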